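What did the forecaster have in front of it? It saw the structures, the bonds that change, the level and the medium, and it saw no number of the calculation. You get the same drawing: `C[C:10]([O:8][c:9]1[cH:7][c:5]2c(C[C@@H](O2)O)c(c1C(C)=O)OC)(C)[CH:2]=[CH2:1]>>O[C@H]1CC2C(OC)=C(C(=O)C)[C:9]([C@@H:7]([CH2:1][CH:2]=[C:10](C)C)[C:5]=2O1)=[O:8]`. Read it with me. In the reactant, O8 joins the ring carbon C9 to C10, and C10 carries two methyl groups and a vinyl group made up of C2 and C1. C7 is the ring carbon between C9 and C5, and it bears a hydrogen. An acetyl group stands on the ring carbon at the other side of C9. Now the changes: C1-C7 forms and C10-O8 breaks. O8-C9 becomes double, and C2-C10 rises to a double bond. C1-C2 becomes single, C9-C7 drops to a single bond, and C7-C5 becomes single.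

The reaction is the Claisen rearrangement of an allyl aryl ether.

How high should the climb be? The forecaster reasoned that the product ring would be a non-aromatic cyclohexadienone, and that this would push the barrier up. The two methyl groups on C10 should weaken the carbon-oxygen bond and should stabilise positive charge at that tertiary centre. The forecaster thought that the acetyl group would help turn the side chain toward a reactive shape, and that it would accept charge in the dienone. The forecaster judged that C7 would be unusually electron-rich with both ring oxygens ortho to it, and that it would be a good nucleophile toward C1. These features should lower the barrier below that of the parent ether.

What about the transition state? The forecaster reasoned that aryloxy and tertiary allyl cation character would stretch C10-O8 beyond a normal single bond. C1-C7 was expected to be long, because the terminal methylene should approach only loosely and attack on the ring should meet resistance.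

Now the calculation. Behind coordinates and energies stands OrbMol v2, a neural network potential. Gas-phase electronic energy is meant, measured from the path's first minimum.

What does the step cost overall? It carries a reaction energy of 4.8 kcal/mol between the two end minima. And the height of the saddle point? The climb comes out as a barrier of 30.8 kcal/mol, and the blind guess of 30.0 kcal/mol for the barrier lay 0.8 kcal/mol too low. The path began from one starting conformer.

Next, you look at the bonds themselves. Bond orders are Wiberg's, by GFN2-xTB. The two bonds marked as forming and breaking show a C1-C7 bond order of 0.32 in the transition structure and a C10-O8 bond order of 0.26. Inside the ring you find a C9-C7 bond order of 1.18 and a C7-C5 bond order of 1.26. The bond to the oxygen and the side chain come with an O8-C9 bond order of 1.44, a C2-C10 bond order of 1.39 and a C1-C2 bond order of 1.50.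

And the distances? Take the breaking bond, with C10-O8 measuring 1.46 Å at the reactant end, and next to it C10-O8 measuring 2.14 Å at the saddle point. The forecast of 2.20 Å for C10-O8 turned out 0.06 Å too long. The forming bond stands with C1-C7 of length 1.57 Å at the end of the path, against C1-C7 measuring 2.19 Å in the transition structure. The forecast of 2.40 Å for C1-C7 proved 0.21 Å too long. The potential approximates ωB97M-V/def2-TZVPD. The energy of the saddle point was lowered by three tenths of a kcal/mol, a shift fitted to DFT on steps of this kind.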